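Picture what the forecaster had on the desk: the drawn structures, the bonds that change, and the question. No energy, no distance, no bond order from any calculation was there. You start in the same place, so look at the reactant, `C[N:5]([CH2:3][CH:1]=[CH2:6])[C:4](OC(F)(F)F)=[CH2:7]`. N5 carries a methyl group and an allyl chain made of C3, C1 and C6. N5 is also bonded to C4, and C4 bears the trifluoromethoxy group and a terminal methylene, C7. The product is `C/[N:5]=[C:4](/OC(F)(F)F)[CH2:7][CH2:6][CH:1]=[CH2:3]`. What has to happen between the two drawings? C7-C6 forms. N5-C3 breaks. C4-N5 rises to a double bond, and C7-C4 drops to a single bond. C3-C1 rises to a double bond, and C1-C6 drops to a single bond. The six reacting atoms close into a ring of six at the transition state, in a chair shape.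

How did the reasoning go from there? The forecaster reasoned that the nitrogen lone pair should make C7 nucleophilic, and it thought that this would bring the barrier below that of an all-carbon shift of the same type. The forecaster thought that the trifluoromethoxy group would temper that push slightly. The forecaster judged that the bonds gained would be stronger than the bonds given up, so it expected a strongly exothermic step. From that it inferred that the transition state should lie on the reactant side. It expected the breaking bond to be only moderately stretched, while the forming contact should still be long. The forecaster concluded that the transition state would be early.

Now the calculation, and geometry comes before energy. How long is the new carbon-carbon contact at the saddle point? The optimised structure has a C7-C6 distance of 2.23 Å at the transition state, on its way to a C7-C6 distance of 1.55 Å at the product end of the path. On this contact, the blind forecast of 2.25 Å for C7-C6 at the transition state was 0.02 Å too long, which counts as a hit. And the bond that is leaving? It begins with an N5-C3 distance of 1.47 Å at the reactant end of the path, and the saddle point shows an N5-C3 distance of 1.98 Å at the transition state. The forecast of 1.95 Å for N5-C3 was 0.03 Å too short, which counts as a hit.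

Next you need a height, and for that a convention: energies are given in electronic energy at B3LYP-D3(BJ)/def2-TZVP//B3LYP-D3(BJ)/def2-SVP in the gas phase, unless something else is named, and a barrier is counted from the reactant at its lowest located minimum. How high is the climb? The computed result is a barrier of 29.7 kcal/mol in electronic energy above the reactant at its lowest located minimum at B3LYP-D3(BJ)/def2-TZVP//B3LYP-D3(BJ)/def2-SVP in the gas phase. For this height, the blind forecast of 23.0 kcal/mol for the barrier in electronic energy above the reactant at its lowest located minimum at B3LYP-D3(BJ)/def2-TZVP//B3LYP-D3(BJ)/def2-SVP in the gas phase was 6.7 kcal/mol too low. The far side of the step is given by a reaction energy of -12.5 kcal/mol in electronic energy between the separate, relaxed molecules of the two sides at B3LYP-D3(BJ)/def2-TZVP//B3LYP-D3(BJ)/def2-SVP in the gas phase.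

What remains is where along the way the saddle point stands. A word on terms before you read on: by bond order is meant the Wiberg bond order in the IAO basis, by charge the IAO charge, at B3LYP-D3(BJ)/def2-SVP. In the calculation, C7-C6 has covered 39% of the way to its product bond order at the transition state, and N5-C3 has covered 52% of the way to its product bond order. Over the pair, the two forming and breaking bonds have made 45% of their change in bond order on average. As to the shape of the path, along the path the bonds change in one stage. Concerning the position of the saddle point, the blind forecast that the transition state would be early does not hold: the transition state is central.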